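I begin with the drawn structures. The reaction as drawn is `c12ccccc1cc(cc2)Sc1ccc2[nH:5][c:2]([nH]c(=S)c2c1)=[O:8].[OH2:4]>>c1ccc2ccc(Sc3cc4c(cc3)[n:5][c:2]([OH:8])[nH]c4=S)cc2c1.[OH2:4]`. I read the left side. The substrate carries H5 on N5. N5 is bonded to C2, and C2 carries O8 as a carbonyl oxygen. The water brings O4 and H4. I read the right side. O8 now bears the former H4, N5 has lost H5, and the former H5 sits on O4. I fix the drawn changes: O8-H4 and H5-O4 form, while N5-H5 and H4-O4 break. Water appears on both sides, with a different hydrogen on the right.

The drawing shows a proton shift from a nitrogen to the oxygen of the carbonyl group beside it, with water carrying the proton.

I write down the forecast before any number. The forecaster saw the structures, the bonds that change, the method and what was asked, and no number. The forecaster pictured one water bridging H5 and O8. It reasoned that two strong bonds to hydrogen must break. The fused aryl ring on N5 should make H5 somewhat more acidic than in a simple amide. O8 should be a fairly good base, because it should receive donation from two nitrogens. The forecaster thought that the thione would draw density from the ring. The barrier should lie below those of simple amides. It should resemble water-assisted shifts in uracil-type rings. The forecaster reasoned that zero-point loss in the transferring modes would pull the value down. Tightening of the bridged arrangement should give a little back. The forecaster judged the product form to lie uphill, and it expected the transition state to lean toward the product. H5 should sit near the middle between N5 and O4. It should sit a little closer to O4, because a bond to oxygen should be shorter by nature. The forecaster concluded with a figure for each of N5-H5 and H5-O4.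

That is the forecast. I turn to the calculation.

The neural network potential OrbMol v2 supplied the energies and coordinates. The potential approximates ωB97M-V with def2-TZVPD. Electronic energies were corrected by a small network taught on related steps at the potential's target DFT level. Counting starts at the complex of the two partners, with gas-phase free energy (Grimme's treatment of low modes, at 298 K and 1 atm).

How high is the step? The calculation assigns it an activation barrier of 17.5 kcal/mol. The blind guess of 17.5 kcal/mol for the barrier turned out right to the printed digit. I note as well a 9.3 kcal/mol reaction energy from the first minimum to the last, with the products still together as one complex. A single conformer and arrangement of the partners was followed, and a lower one is not ruled out.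

Now the saddle point. The Wiberg bond orders stem from GFN2-xTB. I take one atom at a time.

H4 comes up now. I read H4-O4 measuring 0.97 Å at the reactant end of the path, against H4-O4 measuring 1.23 Å at the transition state. On the O8 side I read O8-H4 measuring 1.20 Å in the transition state, against O8-H4 measuring 0.99 Å at the path's product end. The saddle point shows H4-O4 with a bond order of 0.42 at the saddle beside O8-H4 with a bond order of 0.42.

C2 is the atom between O8 and N5. The saddle point shows C2-N5 with a bond order of 1.36 beside O8-C2 with a bond order of 1.34.

Next question: the bond from N5 to H5. The optimised structure shows N5-H5 with a bond order of 0.38. I read N5-H5 measuring 1.02 Å at the start of the path, against N5-H5 measuring 1.30 Å in the transition state. The forecast of 1.30 Å for N5-H5 turned out right to the printed digit.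

One bond remains: H5-O4. The computed structure shows H5-O4 with a bond order of 0.50. I read H5-O4 measuring 0.98 Å at the path's product end, against H5-O4 measuring 1.20 Å in the transition structure. The guess of 1.24 Å for H5-O4 turned out 0.04 Å too long. Thermal terms come from the potential without the correction.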